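`[N-:5]=[N+:9]=[O:6].C1CC1[CH:3]=[CH2:4]>>C1CC1[C@@H:3]1[O:6][N:9]=[N:5][CH2:4]1`

`[N-:5]=[N+:9]=[O:6].CC(C)C[CH:3]=[CH2:4]>>CC(C)C[C@H:3]1[O:6][N:9]=[N:5][CH2:4]1`

Taken from left to right as drawn, each of the two reactions is a 1,3-dipolar cycloaddition of nitrous oxide to an alkene.

The cyclopropyl member and the isobutyl member share one left-hand partner, nitrous oxide, with the atom chain N5, N9, O6, and in each the second partner is an alkene with its double bond between C3 and the terminal carbon C4. On the right-hand side of each stands a single molecule, a ring of five atoms running C3, O6, N9, N5, C4. Two bonds are new there: O6-C3 forms and N5-C4 forms. C3-C4 drops to a single bond, and so does O6-N9, while the formal charges on N5 and N9 are gone. The one changed group is the substituent on C3: a cyclopropyl group in the cyclopropyl member, an isobutyl group in the isobutyl member. On both sides of each reaction it sits directly on C3, an atom whose bonds change.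

Right-hand side less left-hand side, taken between the separate, relaxed molecules of the two sides: that is either member's reaction energy; neither the kind of energy nor the level changes: each number is an electronic reaction energy at B3LYP-D3(BJ)/def2-SVP; reactants and products keep their gas-phase structures, and the solvent model is applied to these in a single-point calculation; two reaction energies within 1.0 kcal/mol of each other are too close to call; otherwise the more negative one is named as the lower.

The cyclopropyl member has a reaction energy of -8.5 kcal/mol in the gas phase, the isobutyl member one of -9.2 kcal/mol; neither is named as the lower, since 0.7 kcal/mol is too close to call.

In a conductor-like polarizable continuum model of toluene, -9.5 kcal/mol is computed as the reaction energy of the cyclopropyl member, -10.8 kcal/mol as that of the isobutyl member; the two differ by 1.3 kcal/mol, with the isobutyl member the lower.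

Run the isobutyl member's reaction forwards and the cyclopropyl member's backwards, on paper: the energy of that exchange is the isobutyl member's reaction energy less the cyclopropyl member's.

The step from the gas phase to the conductor-like model of toluene changes the reaction energy of the cyclopropyl member by -1.0 kcal/mol and that of the isobutyl member by -1.6 kcal/mol; the difference was -0.7 kcal/mol and becomes -1.3 kcal/mol: a change of 0.6 kcal/mol.

The count for this class covers 104 pairs built from 119 reactions: 0.3 kcal/mol is the median size of a difference's change, 0.9 kcal/mol that of a reaction energy's shift; in eight pairs out of ten the change is 0.6 kcal/mol or less; a lower member is named in the gas phase in 76 pairs; in the conductor-like model of toluene that member stays lower in 68, gives way in none, and the call is too close in 8; this pair is one of the pairs counted for the class.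

If a pair is a new one of this class, take the difference as it stands in the gas phase and use that value in the conductor-like model of toluene: eight pairs out of ten stay within 0.6 kcal/mol; the ranking is kept in 68 of 76 ranked pairs; one reaction energy alone shifts by 0.9 kcal/mol in the median, at least double the 0.3 kcal/mol of a difference; the counts compare one setting with the other and give no verdict on the continuum model.

Carried over unchanged, this pair's difference would be off by 0.6 kcal/mol, within the 0.6 kcal/mol allowed; the call is too close in the gas phase; in the conductor-like model of toluene the lower reaction energy belongs to the isobutyl member.

How often such an estimate holds was counted on some computed cases of the class; for further cases it may hold less often.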